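I start at the reactant end, with two separate molecules and every bond still as drawn. One partner is `[CH:2]#[N+:7][O-:8]`. It is a chain of three heavy atoms: carbon C2, then nitrogen N7 with a formal positive charge, then oxygen O8 with a formal negative charge. The other partner is `O=C1CCC[C:1](Cl)=[CH:5]1`. It is a six-membered ring with a ketone group. C5 is the ring carbon next to the carbonyl carbon and carries one hydrogen. C1 is doubly bonded to C5 and carries the chlorine.

Now I read the product, `O=C1CCC[C@@:1]2(Cl)[O:8][N:7]=[CH:2][C@@H:5]12`. C2 is joined to C5. O8 is joined to C1. So C2-C5 forms and O8-C1 forms. That makes two new bonds. C5-C1 drops to a single bond. The carbon-nitrogen triple bond of the chain is drawn as a double bond in the product. The reacting atoms C2, N7, O8, C1 and C5 form a ring of five atoms at the transition state. The chlorine stays on C1, which now also carries O8.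

My questions are these. How high is the barrier? Where along the path does the transition state lie? Do the two new bonds change together or one after the other? How many stages does the path have?

I need conventions now. For the energies, the level is B3LYP-D3(BJ)/def2-SVP in the gas phase and the energies are given in electronic energy, unless something else is named; a barrier is counted from the complex of the two partners. For the bonds, the bond orders are of Wiberg's kind, in the IAO basis.

I walk the path from the reactant side. I watch the two gaps, from C2 to C5 and from O8 to C1. In the calculation, at 3% of the stretch of the path in which the bonds change the electronic energy at B3LYP-D3(BJ)/def2-SVP in the gas phase is 10.0 kcal/mol above the complex of the two partners, with C2-C5 at 2.50 Å (bond order 0.06), O8-C1 at 2.58 Å (0.06).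

Next I go to the top and look at the same two distances there. As computed, at 29% of that stretch the energy is 16.9 kcal/mol, with C2-C5 at 2.13 Å (bond order 0.32), O8-C1 at 2.36 Å (0.21). I place this point on the path: the transition state lies at 29% of the stretch of the path in which the bonds change. On the position of the saddle point, judged by how far the bond changes have come, the transition state is early.

This answers the question of height. The climb comes out as a 16.9 kcal/mol barrier in electronic energy above the complex of the two partners at B3LYP-D3(BJ)/def2-SVP in the gas phase. A single-point energy on the same geometry yields a 19.1 kcal/mol barrier in electronic energy above the complex of the two partners at ωB97M-V/def2-TZVP//B3LYP-D3(BJ)/def2-SVP in the gas phase.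

Now the sequence of the two new bonds. I take each bond by itself and ask where it crosses the middle of its own change. For the carbon-carbon bond, C2-C5 reaches half of its change at 39% of the stretch of the path in which the bonds change. For the oxygen-carbon bond, O8-C1 reaches half of its change at 58% of that stretch. As for the order, along the path O8-C1 lags behind C2-C5.

Does an intermediate sit between the two closures? On this count, the path has a single stage.

What is left is the product end. I look again at both new bonds, now inside the five-membered ring of the product, and at the energy. There, at 99% of the stretch of the path in which the bonds change the electronic energy at B3LYP-D3(BJ)/def2-SVP in the gas phase is 28.5 kcal/mol below the complex of the two partners, with C2-C5 at 1.51 Å (bond order 0.98), O8-C1 at 1.52 Å (0.89).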